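`COC[N:6]=[N+:4]=[N-:5].C[C:3](C=O)=[CH2:8]>>COC[N:6]1[N:4]=[N:5][C@:3](C)(C=O)[CH2:8]1`

`COC[N:6]=[N+:4]=[N-:5].CO[C:3](C)=[CH2:8]>>COC[N:6]1[N:4]=[N:5][C@:3](C)(OC)[CH2:8]1`

The two reactions shown share their class: either one, taken from left to right as drawn, is a 1,3-dipolar cycloaddition of an azide to an alkene.

Notes to self. Same in both: the azide on the left, with its methoxymethyl group on N6, N4 in the middle and N5 at the end, and a methyl group on C3 of the alkene partner, whose other alkene carbon, C8, is a plain methylene end. In the formyl member the alkene carries a formyl group on C3, attached through the formyl carbon; in the methoxy member it carries a methoxy group there, attached through its oxygen. That is the one change from member to member. The right-hand side of each reaction is a single molecule with a five-membered ring running N6, N4, N5, C3, C8. New on the right: N6-C8 and N5-C3, the two bonds that link the partners. Gone: the double bond N6-N4, which drops to a single bond; the double bond C8-C3, which drops to a single bond; and the formal charges on N4 and N5. The changed group sits directly on C3 on both sides, an atom whose bonds change. On the right C3 is a ring atom, so the group is attached straight to the ring, with N5 and C8 each next to the atom that bears it.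

Structures are not part of the comparison: reactants and products are the gas-phase ones in both media; lower means more negative or less positive, and a lower member is named only where the two differ by more than 1.0 kcal/mol; either member's reaction energy is a difference between the separate, relaxed molecules of the two sides: right-hand side less left-hand side; what is compared throughout is the electronic reaction energy at B3LYP-D3(BJ)/def2-SVP.

For the reaction energy in the gas phase the calculation returns -24.5 kcal/mol for the formyl member and -27.1 kcal/mol for the methoxy member: a difference of 2.6 kcal/mol, and the methoxy member lies lower.

In a conductor-like polarizable continuum model of toluene the reaction energy of the formyl member is -24.9 kcal/mol and that of the methoxy member -27.3 kcal/mol: the methoxy member is lower in reaction energy by 2.4 kcal/mol.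

On paper, the methoxy member's reaction forwards and the formyl member's backwards add up to an exchange, whose energy is the methoxy member's reaction energy less the formyl member's.

The formyl member's reaction energy shifts by -0.4 kcal/mol between the gas phase and the conductor-like model of toluene; the methoxy member's shifts by -0.2 kcal/mol; the difference reads -2.6 kcal/mol in the gas phase and -2.4 kcal/mol in the conductor-like model of toluene and so changes by 0.2 kcal/mol.

From 758 reactions of this class 837 pairs were formed and counted: by size, reaction energies shift by 0.5 kcal/mol in the median and differences change by 0.3 kcal/mol; eight in ten differences change by no more than 0.7 kcal/mol; for the 574 pairs that can be ranked in the gas phase, the ranking in the conductor-like model of toluene is the same in 541, reversed in none and too close to call in 33; this pair is one of the pairs counted for the class.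

On a further pair from this class, the difference in the gas phase serves as the estimate in the conductor-like model of toluene, to within 0.7 kcal/mol eight times out of ten; the lower member stays the lower in 541 of 574 pairs that can be ranked; one reaction energy alone shifts by 0.5 kcal/mol in the median, more than the 0.3 kcal/mol of a difference but short of double; whether the continuum model is right in itself, these counts do not say.

This pair's own difference changes by 0.2 kcal/mol between the two settings, within the rule's 0.7 kcal/mol; the ranking is the same both times: the methoxy member lies lower in the gas phase and in the conductor-like model of toluene.

How often such an estimate holds was counted on some computed cases of the class; for further cases it may hold less often.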